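`C[N+:2]([B-:6](F)(F)[CH2:3][C:4](c1cccc(C#N)c1)=[CH2:8])=[CH2:9]>>C[N:2]([B:6](F)F)[CH2:9][CH2:8][C:4](c1cccc(C#N)c1)=[CH2:3]`

`C[N+:2]([B-:6](F)(F)[CH2:3][C:4](c1cccnc1)=[CH2:8])=[CH2:9]>>C[N:2]([B:6](F)F)[CH2:9][CH2:8][C:4](c1cccnc1)=[CH2:3]`

The two reactions shown share their class: either one, taken from left to right as drawn, is a transfer of the allyl group from boron to the imine carbon within the adduct of an allylborane with an imine, over a ring of six, giving an aminoborane.

The single change between the two structures is the group on C4: the 3-cyanophenyl member carries a 3-cyanophenyl ring there, the 3-pyridyl member a 3-pyridyl ring. The bonds that change are the same in both reactions and are told once for both. On the left-hand side stands the adduct, a single molecule: N2 is bonded to B6 and doubly bonded to C9, with a positive formal charge on N2 and a negative one on B6. B6 carries the allyl group through C3, and that group runs from C3 over C4 to the terminal C8, with its double bond between C4 and C8. On the right-hand side stands the aminoborane, again a single molecule, with neither N2 nor B6 charged. It has a new bond, C8-C9, and C3-B6 is gone. C4-C8 drops to a single bond, C3-C4 rises to a double bond, and N2-C9 drops to a single bond. On both sides the changed group is bonded directly to C4, the middle carbon of the allyl unit, so it sits on an atom whose bonds change. The point of difference within the group lies further off, two ring bonds from the ring carbon bonded to C4: there the 3-cyanophenyl member has a ring carbon bearing the cyano group, and the 3-pyridyl member has a ring nitrogen.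

Neither the level nor the medium changes: each number is a reaction energy at B3LYP-D3(BJ)/def2-SVP in the gas phase; one definition serves both members: right-hand side less left-hand side, taken between the reactant and the product, each at its lowest located minimum; reaction energies are ranked with their signs, the more negative being the lower, and not ranked at 1.0 kcal/mol or less apart; the same structures, optimised at B3LYP-D3(BJ)/def2-SVP, are used for both kinds of energy, and the harmonic frequencies come from that level; in the free energies the temperature is 298.15 K and each molecule is an ideal gas at 1 atm.

For the reaction energy in electronic energy the calculation returns -24.0 kcal/mol for the 3-cyanophenyl member and -22.7 kcal/mol for the 3-pyridyl member; the 3-cyanophenyl member's reaction energy is the lower of the two, by 1.3 kcal/mol.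

Taken in free energy, the reaction energy is -22.3 kcal/mol in the 3-cyanophenyl member's case and -21.6 kcal/mol in the 3-pyridyl member's: too close to call, the difference being 0.7 kcal/mol.

Run the 3-pyridyl member's reaction forwards and the 3-cyanophenyl member's backwards, on paper: the energy of that exchange is the 3-pyridyl member's reaction energy less the 3-cyanophenyl member's.

Between electronic energy and free energy the shifts in reaction energy are +1.7 kcal/mol for the 3-cyanophenyl member, +1.1 kcal/mol for the 3-pyridyl member; the difference reads +1.3 kcal/mol in electronic energy and +0.7 kcal/mol in free energy and so changes by 0.6 kcal/mol.

Within the class (182 counted pairs from 134 reactions), a pair's difference changes by a median of 0.5 kcal/mol, against 1.7 kcal/mol for a reaction energy alone, both as sizes; in eight pairs out of ten the change is 0.9 kcal/mol or less; ranking is possible in electronic energy for 102 pairs: in free energy the ranking comes out the same in 87, opposite in none, too close to call in 15; the pairs counted for the class include this pair.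

Given a further pair from this class, take the difference in free energy to be its value in electronic energy: within 0.9 kcal/mol of that value eight times out of ten; the ranking is kept in 87 of 102 ranked pairs; a difference changes by 0.5 kcal/mol in the median, a reaction energy on its own shifts by 1.7 kcal/mol: at least twice as much; what is measured is the change of the kind of energy, not the error of the harmonic treatment.

For this pair the rule is off by 0.6 kcal/mol, a miss within the 0.9 kcal/mol that covers eight pairs in ten; the 3-cyanophenyl member lies lower in electronic energy, while in free energy no lower member can be named.

How often such an estimate holds was counted on some computed cases of the class; for further cases it may hold less often.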